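`O=[c:9]1[o:5][n:4][c:1]([CH:3]2CC2)[o:7]1>>O=[C:9]=[O:5].C1C[CH:3]1[N:4]=[C:1]=[O:7]`
`C[CH:3](C)[c:1]1[n:4][o:5][c:9](=O)[o:7]1>>C[CH:3](C)[N:4]=[C:1]=[O:7].O=[C:9]=[O:5]`
The two reactions shown share their class: either one, taken from left to right as drawn, is a loss of carbon dioxide from a dioxazolone to an isocyanate (the Lossen type).

The single change between the two structures is the group on C1: the cyclopropyl member carries a cyclopropyl group there, the isopropyl member an isopropyl group. On the left-hand side of each reaction stands one molecule with a five-membered ring. The ring runs C1, N4, O5, C9, O7, and C9 bears an exocyclic oxygen. On the right-hand side stand two molecules: carbon dioxide, made up of C9, O5 and the exocyclic oxygen, and an isocyanate with the chain C3, N4, C1, O7. In both members the C3-N4 bond forms, and the C3-C1, N4-O5 and C9-O7 bonds break. C1-O7 and O5-C9 each rise to a double bond. The changed group contains C3, an atom whose bonds change: through C3 it is bonded to C1 on the left-hand side and to N4 on the right-hand side. Its remaining carbons lie next to that atom.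

Two reaction energies within 1.0 kcal/mol of each other are too close to call; otherwise the more negative one is named as the lower; neither the kind of energy nor the medium changes: each number is an electronic reaction energy in the gas phase; structures are not part of the comparison: reactants and products are those optimised at B3LYP-D3(BJ)/def2-SVP for both levels; for both members the reaction energy is taken between the separate, relaxed molecules of the two sides, right-hand side less left-hand side. The cyclopropyl member has a reaction energy of -37.2 kcal/mol at B3LYP-D3(BJ)/def2-SVP, the isopropyl member one of -40.5 kcal/mol: a difference of 3.3 kcal/mol, and the isopropyl member lies lower. Taken at B3LYP-D3(BJ)/def2-TZVP, the reaction energy is -41.0 kcal/mol in the cyclopropyl member's case and -44.8 kcal/mol in the isopropyl member's; the isopropyl member's reaction energy is the lower of the two, by 3.8 kcal/mol. The difference, the isopropyl member's reaction energy less the cyclopropyl member's, is itself a reaction energy: that of a formal exchange, the isopropyl member's reaction run forwards and the cyclopropyl member's run backwards. The shifts from B3LYP-D3(BJ)/def2-SVP to B3LYP-D3(BJ)/def2-TZVP are -3.8 kcal/mol (the cyclopropyl member) and -4.3 kcal/mol (the isopropyl member); the difference between the two changes by 0.5 kcal/mol, from -3.3 kcal/mol to -3.8 kcal/mol. For 269 counted pairs from 190 reactions of the class, one reaction energy shifts by 3.8 kcal/mol and a pair's difference by 0.1 kcal/mol (median sizes); in eight pairs out of ten the difference changes by 0.3 kcal/mol at most; a lower member can be named at B3LYP-D3(BJ)/def2-SVP in 104 pairs: at B3LYP-D3(BJ)/def2-TZVP the same member is lower in 101, the other in none, and the call is too close in 3; the pairs counted for the class include this pair. For a pair of the class that was not counted, take the difference as it stands at B3LYP-D3(BJ)/def2-SVP and use that value at B3LYP-D3(BJ)/def2-TZVP: eight pairs out of ten stay within 0.3 kcal/mol; the lower member stays the lower in 101 of 104 pairs that can be ranked; one reaction energy alone shifts by 3.8 kcal/mol in the median, at least double the 0.1 kcal/mol of a difference; the 0.3 kcal/mol reflects how the differences scatter, not how accurate either level is. This pair's own difference changes by 0.5 kcal/mol between the two settings, outside the rule's 0.3 kcal/mol; the ranking is the same both times: the isopropyl member lies lower at B3LYP-D3(BJ)/def2-SVP and at B3LYP-D3(BJ)/def2-TZVP.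

How often such an estimate holds was counted on some computed cases of the class; for further cases it may hold less often.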